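Start with what you can read off the drawing. You have the reaction `FC(F)(F)c1cccc([N:3]=[N+:9]=[N-:4])c1.N#C[C:1](C#N)=[CH2:6]>>N#C[C:1]1(C#N)[N:3](c2cccc(C(F)(F)F)c2)[N:9]=[N:4][CH2:6]1`, and beside it its partner case `CC[N:3]=[N+:9]=[N-:4].N#C[C:1](C#N)=[CH2:6]>>CC[N:3]1[N:9]=[N:4][CH2:6][C:1]1(C#N)C#N`. In both, the alkene is `[CH2:6]=[C:1](C#N)C#N`: two cyano groups sit on C1, and C6 is a bare methylene end. N3 of the azide is to bond to C1 and N4 to C6, and a five-membered ring closes.

What has been changed? One group, on N3: a 3-(trifluoromethyl)phenyl in one member, an ethyl in the other. N3 is an atom that gains a bond. The change sits right on a reacting atom.

What would you expect from the structures alone? The forecaster reasoned that the two cyano groups would make C6 the electrophilic end. The forecaster reasoned that the azide would donate density into the empty orbital of the alkene, and that the barrier should follow the electron density at N4. The ethyl group should push density toward N4. The aryl ring and its trifluoromethyl group should drain density from the azide, and bending should cost conjugation with the ring. The forecaster concluded that the ethyl azide would have the lower barrier, and it guessed a size for the gap.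

For the energies, what follows is electronic energy at ωB97M-V/def2-TZVP on geometries from B3LYP-D3(BJ)/def2-SVP in the gas phase, with each barrier counted from the separated molecules, wherever nothing else is named. Now the order of the two members. The blind forecast that the ethyl member would have the lower barrier holds: the barrier in electronic energy above the separated molecules at ωB97M-V/def2-TZVP//B3LYP-D3(BJ)/def2-SVP in the gas phase for the ethyl member, 15.9 kcal/mol, is lower than that for the 3-(trifluoromethyl)phenyl member, 18.3 kcal/mol. The blind forecast of 2.5 kcal/mol for the gap by which the ethyl member would lie below the other, both barriers taken in electronic energy above the separated molecules at ωB97M-V/def2-TZVP//B3LYP-D3(BJ)/def2-SVP in the gas phase, came out 0.1 kcal/mol too large, which counts as a hit. In the calculation, the barrier in electronic energy above the separated molecules at ωB97M-V/def2-TZVP//B3LYP-D3(BJ)/def2-SVP in the gas phase of the 3-(trifluoromethyl)phenyl member lies 2.4 kcal/mol above that of the ethyl member.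

Now look at each transition state. Charges are IAO charges and bond orders are Wiberg bond orders in the IAO basis, at B3LYP-D3(BJ)/def2-SVP. The group sits on N3. The bond to ask about is N3-C1. The optimised structures have it like this: N3-C1 at the transition state of the 3-(trifluoromethyl)phenyl member, 2.32 Å, is longer than that bond at the transition state of the ethyl member, 2.26 Å.

What about the other new bond, N4-C6, and the charges on the reacting atoms? The two members are about the same in the N4-C6 distance, the charge on N3, the charge on C1 and the charge on C6, all at the transition state. The charge on N4 remains: the charge on N4 at the transition state of the ethyl member, -0.15 e, is more negative than that at the transition state of the 3-(trifluoromethyl)phenyl member, -0.12 e.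

Next, compare the two new bonds inside each member. N3-C1 at the transition state of the ethyl member, 2.26 Å, is longer than N4-C6, 1.89 Å. N3-C1 at the transition state of the 3-(trifluoromethyl)phenyl member, 2.32 Å, is longer than N4-C6, 1.87 Å. How far has each bond come? N4-C6 is further along than N3-C1 at the transition state of the ethyl member, and at the transition state of the 3-(trifluoromethyl)phenyl member, N4-C6 is further along than N3-C1. And where on the path do you stand? The transition state is early in both members.

Where does the step end? The reaction energy in electronic energy between the separate, relaxed molecules of the two sides at ωB97M-V/def2-TZVP//B3LYP-D3(BJ)/def2-SVP in the gas phase for the 3-(trifluoromethyl)phenyl member, -19.9 kcal/mol, is higher than that for the ethyl member, -24.1 kcal/mol.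

How far does the gap hang on the method? The barrier in electronic energy above the separated molecules at B3LYP-D3(BJ)/def2-SVP in the gas phase for the ethyl member, 9.8 kcal/mol, is lower than that for the 3-(trifluoromethyl)phenyl member, 11.3 kcal/mol.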